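`c12[c:7]([n:8]c([nH]c2=O)C)[n:3]([n:6]c1SC)-[c:2]1[cH:9]cc(c[c:5]1[CH3:1])Cl`

The part that moves is the chlorinated benzene ring on N3, turning on the N3-C2 bond against a fused core: `c12[c:7]([n:8]c([nH]c2=O)C)[n:3]([n:6]c1SC)-[c:2]1[cH:9]cc(c[c:5]1[CH3:1])Cl`.

The motion is a turn about the bond that joins two aromatic rings, through the flat form.

The core joins a five-membered ring, which holds N3 and N6, to a six-membered ring, which holds N8, a carbonyl and a ring nitrogen bearing hydrogen. A second methyl group sits on that six-membered ring, a sulfur bearing a methyl group sits on the five-membered ring, and the chlorine sits opposite C2. Next to the axis, C5 bears a methyl group, C9 bears a hydrogen, C7 belongs to a fused ring and N6 is bare.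

The coordinates and energies were computed with OrbMol v2, which is a neural network potential.

The forecaster took the passage with the methyl group against N6 as the easy one, for the in-plane lone pair on that nitrogen offered the least crowded place the methyl could sit. H9 then pointed towards the C7 and N8 edge, where the forecaster hoped for a weak attractive contact with the lone pair on N8. The opposite passage, with the methyl against the fused side, looked clearly costlier. Conjugation between the rings pulled towards flatness, yet the forecaster judged that the methyl hydrogens, H1 among them, pressing on N6 and the splaying bond angles held the minimum twisted. That twist was put short of perpendicular, as a nitrogen neighbour seemed more forgiving than a carbon bearing hydrogen. The climb to the flat form was judged mild, as lost strain relief was partly repaid by regained conjugation and the contact from H9 to N8.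

Here is what the calculation returned for that turn. The twist about N3-C2 runs from about 55° through 0° at the top to about 55°. For the twist at the start the guess stood at 48°, about 7° too narrow. Going through the plane brings C7 past C9 and N6 past C5. Where C7 passes C9, the nearest approach is N8···H9 at 2.12 Å. On the edge where N6 faces C5, the closest contact at the top is N6···H1 at 2.50 Å. At the top the torsion angle C7-N3-C2-C5 comes to -179°.

The potential was built to copy ωB97M-V with def2-TZVPD.

N3-C2 moves from 1.42 Å at the outset to 1.44 Å at the top and to 1.42 Å at the finish, and the angle N3-C2-C9 goes from 119° at the outset to 118° at the top and to 118° at the finish.

Gas-phase electronic energy is meant, counted from the first minimum.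

For the whole turn the calculation returns a barrier of 5.1 kcal/mol.

A single starting conformer lies behind the barrier.

The guess of 2.6 kcal/mol for the barrier ended up 2.5 kcal/mol too low. End minus start comes to 0.1 kcal/mol, and the two count as level.

The passage with C7 facing C5 was not computed.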